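`CCC[C:9]#[N+:6][CH-:8]/[C:2](C)=[N:1]/CC`

Let us start with what the drawing gives us. C9 carries a propyl chain and is tied by a triple bond to N6, which bears the formal positive charge. N6 is bonded in turn to C8, a carbon with one hydrogen and the formal negative charge. C8 is bonded to C2, and C2 carries a methyl group and a double bond to N1, which carries an ethyl group. So the carbon with the propyl chain stands at one end of this string of atoms, and the nitrogen with the ethyl group stands at the other.

Here is the step as drawn: `CCC[C:9]#[N+:6][CH-:8]/[C:2](C)=[N:1]/CC>>CCC[c:9]1[n:6][cH:8][c:2](C)[n:1]1CC`. The step drawn here, read from left to right, is a ring closure of a C-imidoyl nitrile ylide to an imidazole. The new bond is C9-N1: it forms, and C9, N6, C8, C2 and N1 then make up the five-membered ring of the product. The propyl chain stays on C9, the methyl group on C2, the ethyl group on N1 and the hydrogen on C8.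

The saddle point and the minima on both sides were optimised at B3LYP-D3(BJ)/def2-SVP, and every other level we discuss is a single point on those geometries. How high is the saddle point above the reactant? And how far does that number differ from level to level?

For what comes next, energies are given in electronic energy at B3LYP-D3(BJ)/def2-SVP in the gas phase and a barrier is counted from the reactant at its lowest located minimum, unless something else is named.

We take the shifts ahead of the barriers, and we begin with a change of basis set alone: going from B3LYP-D3(BJ)/def2-SVP to B3LYP-D3(BJ)/6-31G(d)//B3LYP-D3(BJ)/def2-SVP, in electronic energy in the gas phase, moves the barrier, counted from the reactant at its lowest located minimum, by 0.2 kcal/mol: the two values count as about the same. The next level keeps that basis set and has the dispersion term removed. Going from B3LYP-D3(BJ)/def2-SVP to B3LYP/6-31G(d)//B3LYP-D3(BJ)/def2-SVP, in electronic energy in the gas phase, raises the barrier, counted from the reactant at its lowest located minimum, by 1.1 kcal/mol. Now we return to the basis set of the geometry and ask about the dispersion term by itself. At B3LYP-D3(BJ)/def2-SVP, in electronic energy, the D3(BJ) dispersion term lowers the barrier, counted from the reactant at its lowest located minimum, by 1.3 kcal/mol. Two levels remain on our list, and we take them in turn. Going from B3LYP-D3(BJ)/def2-SVP to M06-2X/6-311+G(d,p)//B3LYP-D3(BJ)/def2-SVP, in electronic energy in the gas phase, moves the barrier, counted from the reactant at its lowest located minimum, by 0.0 kcal/mol: the two values count as about the same. For the last of them, going from B3LYP-D3(BJ)/def2-SVP to M06-2X/def2-TZVP//B3LYP-D3(BJ)/def2-SVP, in electronic energy in the gas phase, moves the barrier, counted from the reactant at its lowest located minimum, by 0.3 kcal/mol: the two values count as about the same.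

Now the barriers themselves, in the same order. We open the column with a 1.9 kcal/mol barrier at B3LYP-D3(BJ)/def2-SVP in the gas phase, in electronic energy, above the reactant at its lowest located minimum. Beside it we write a 1.7 kcal/mol barrier at B3LYP-D3(BJ)/6-31G(d)//B3LYP-D3(BJ)/def2-SVP in the gas phase, in electronic energy, above the reactant at its lowest located minimum. Then comes a 3.0 kcal/mol barrier at B3LYP/6-31G(d)//B3LYP-D3(BJ)/def2-SVP in the gas phase, in electronic energy, above the reactant at its lowest located minimum. The next entry is a 3.2 kcal/mol barrier at B3LYP/def2-SVP//B3LYP-D3(BJ)/def2-SVP in the gas phase, in electronic energy, above the reactant at its lowest located minimum. The column goes on with a 1.9 kcal/mol barrier at M06-2X/6-311+G(d,p)//B3LYP-D3(BJ)/def2-SVP in the gas phase, in electronic energy, above the reactant at its lowest located minimum. It ends with a 2.2 kcal/mol barrier at M06-2X/def2-TZVP//B3LYP-D3(BJ)/def2-SVP in the gas phase, in electronic energy, above the reactant at its lowest located minimum.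

What about the whole step, from the open string of atoms to the closed ring? A second column starts with a -59.4 kcal/mol reaction energy at B3LYP-D3(BJ)/def2-SVP in the gas phase, in electronic energy, between the reactant and the product, each at its lowest located minimum. Beside it stands a -59.4 kcal/mol reaction energy at B3LYP-D3(BJ)/6-31G(d)//B3LYP-D3(BJ)/def2-SVP in the gas phase, in electronic energy, between the reactant and the product, each at its lowest located minimum. Then we write a -57.4 kcal/mol reaction energy at B3LYP/6-31G(d)//B3LYP-D3(BJ)/def2-SVP in the gas phase, in electronic energy, between the reactant and the product, each at its lowest located minimum. The next entry is a -57.4 kcal/mol reaction energy at B3LYP/def2-SVP//B3LYP-D3(BJ)/def2-SVP in the gas phase, in electronic energy, between the reactant and the product, each at its lowest located minimum. After that comes a -65.4 kcal/mol reaction energy at M06-2X/6-311+G(d,p)//B3LYP-D3(BJ)/def2-SVP in the gas phase, in electronic energy, between the reactant and the product, each at its lowest located minimum. The column ends with a -65.0 kcal/mol reaction energy at M06-2X/def2-TZVP//B3LYP-D3(BJ)/def2-SVP in the gas phase, in electronic energy, between the reactant and the product, each at its lowest located minimum.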